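At the reactant end of the path, before any bond has started to change, stands the amine oxide `CCC[C@H:7]([CH:6]=[CH2:2])[N+:3](C)(C)[O-:4]`. C7 is a stereocentre as drawn and carries a propyl chain, a vinyl group and N3. In that vinyl group, C6 is joined to C7, and C2 is the methylene end. N3 carries two methyl groups and O4. It bears the formal positive charge, and O4 bears the formal negative one.

The structure at the other end of the path is `CCC/[CH:7]=[CH:6]\[CH2:2][O:4][N:3](C)C`. It has no formal charges. O4 now sits on C2 and is still bonded to nitrogen, which keeps its two methyl groups. The propyl chain stays on C7, and a double bond now joins C7 and C6.

Laying the two drawings side by side gives the changes. C2-O4 forms and C7-N3 breaks. C6-C7 rises to a double bond, and C2-C6 drops to a single bond. The step drawn here, read from left to right, is a [2,3]-Meisenheimer rearrangement of an allylic amine oxide. Along the path the bonds change in one stage.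

Two conventions hold from here on. Unless the sentence names something else, read every energy as electronic energy at B3LYP-D3(BJ)/def2-SVP in the gas phase and every barrier as measured from the minimum at the reactant end of the path. The bond orders are of Wiberg's kind, in the IAO basis and the charges are IAO charges.

Where on the path does the transition state lie? The transition state lies at 51% of the stretch of the path in which the bonds change. The atoms to watch now are C2, O4, C7 and N3: at 50% of the stretch of the path in which the bonds change, the electronic energy at B3LYP-D3(BJ)/def2-SVP in the gas phase is 11.0 kcal/mol above the minimum at the reactant end of the path, with C2-O4 at 2.25 Å (bond order 0.28), C7-N3 at 2.21 Å (0.34).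

How high is the barrier of this step? The calculation finds an 11.0 kcal/mol barrier in electronic energy above the minimum at the reactant end of the path at B3LYP-D3(BJ)/def2-SVP in the gas phase. Beside it stands a 21.7 kcal/mol barrier in electronic energy above the minimum at the reactant end of the path at ωB97M-V/def2-TZVP//B3LYP-D3(BJ)/def2-SVP in the gas phase.

How far has the step come at the transition state, counting both bonds? The two forming and breaking bonds have made 45% of their change in bond order at the transition state, on average: by that measure (under 40% early, over 60% late) it is central; where it lies on the way, in per cent of the stretch, is another measure.

Which of the two bonds has come further there? At the transition state, C7-N3 is further along than C2-O4.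

And over the whole stretch, do C2-O4 and C7-N3 change together or one after the other? Along the path C2-O4 lags behind C7-N3. In the calculation, C7-N3 reaches half of its change at 39% of the stretch of the path in which the bonds change, and C2-O4 reaches half of its change at 68% of that stretch.

What remains of C7-N3 toward the close of the stretch, and where does C2-O4 stand by then? At 99% of the stretch of the path in which the bonds change, the electronic energy at B3LYP-D3(BJ)/def2-SVP in the gas phase is 4.4 kcal/mol below the minimum at the reactant end of the path, with C2-O4 at 1.49 Å (bond order 0.89), C7-N3 at 2.60 Å (0.03). The path goes on beyond the point at 99% of that stretch: the energy there is still 14.1 kcal/mol above the minimum at the product end of the path. The step has a reaction energy of -18.5 kcal/mol in electronic energy between the minima at the two ends of the path at B3LYP-D3(BJ)/def2-SVP in the gas phase.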